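`CC(C)C[SiH2:7][C:3](C)=[O:9]`

The bond to make is Si7-O9 and the bond to break is Si7-C3: `CC(C)C[SiH2:7][C:3](C)=[O:9]>>CC(C)C[SiH2:7][O:9][C:3]C`. The step drawn here, read from left to right, is a 1,2-shift of silicon from carbon to oxygen in an acylsilane. In the reactant, C3 is a carbonyl carbon: it is double-bonded to O9 and carries a methyl group and the silicon atom Si7. Si7 bears two hydrogens and an isobutyl group, attached through that group's methylene carbon. Si7 passes from C3 to O9. O9, a terminal oxygen in the reactant, has two neighbours in the product, Si7 and C3. C3-O9 drops to a single bond. The product is a carbene: as drawn, C3 has two bonds, one to O9 and one to the methyl carbon, and it bears no hydrogen. Neither side of the arrow shows a formal charge. The barriers told here are electronic energies, all at B3LYP-D3(BJ)/def2-SVP; a solvent model enters by single points alone, on the geometries optimised in the gas phase; the zero of every barrier is the reactant at its lowest located minimum. The barrier of this step is 37.1 kcal/mol in the gas phase, 37.5 kcal/mol in a conductor-like polarizable continuum model of toluene; that makes a shift of +0.4 kcal/mol. Taking the 105 counted steps of the class together, the same change of medium shifts the barrier by +0.5 kcal/mol in the median, and by +0.1 kcal/mol to +0.9 kcal/mol in eight of ten; this step belongs to those counted and lies within that span. When a further step of the class is taken up, the class's rule gives that step's barrier in the conductor-like model of toluene as the one in the gas phase plus 0.5 kcal/mol; the margin that goes with the estimate is 0.4 kcal/mol, the farthest that the span runs from its median; such a margin leaves the continuum model's own error aside; at 0.4 kcal/mol the margin is over half of the median's 0.5 kcal/mol: the rule says which way the barrier shifts rather than how far. On the present step 37.1 kcal/mol plus 0.5 kcal/mol comes out at 37.6 kcal/mol, while the conductor-like model of toluene gives 37.5 kcal/mol, a distance of 0.1 kcal/mol, inside the margin; had nothing been added, 0.4 kcal/mol would lie between the two.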